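`C/[N:6]=[C:1](C)/[C:4](O)=[CH:9]\N`

One new bond, C9-N6, has to form, and it closes a ring of four atoms: N6, C1, C4 and C9. Along the chain, C1-N6 drops to a single bond, C4-C1 rises to a double bond, and C4-C9 drops to a single bond. No bond is broken outright. The whole change for the amino member is `C/[N:6]=[C:1](C)/[C:4](O)=[CH:9]\N>>C[N:6]1[C:1](C)=[C:4](O)[CH:9]1N`.

What is varied? The amino member `C/[N:6]=[C:1](C)/[C:4](O)=[CH:9]\N` carries an amino group on C9, and the hydroxy member `C/N=C(C)/C(O)=C\O` carries a hydroxy group at the same place. The group sits directly on an atom that receives the new bond. Everything else in the two chains is alike as drawn.

How high is the climb to the four-membered ring, and what does the exchange of the group do to it? A word on conventions: unless something else is named, an energy here is an electronic energy at ωB97M-V/def2-TZVP on geometries from B3LYP-D3(BJ)/def2-SVP in the gas phase, and a barrier is counted from the minimum at the reactant end of the path. The calculation finds that from the amino member to the hydroxy member the barrier in electronic energy above the minimum at the reactant end of the path at ωB97M-V/def2-TZVP//B3LYP-D3(BJ)/def2-SVP in the gas phase goes up by 8.9 kcal/mol, from 47.9 kcal/mol to 56.8 kcal/mol.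

Where does the step end in each case? According to the calculation, the reaction energy in electronic energy between the minima at the two ends of the path at ωB97M-V/def2-TZVP//B3LYP-D3(BJ)/def2-SVP in the gas phase for the amino member, 17.2 kcal/mol, is lower than that for the hydroxy member, 21.6 kcal/mol.

Where along the path does each transition state lie? For one member the calculation finds that the transition state of the amino member is early. For the other, the transition state of the hydroxy member is central.

The varied group stands on C9. What charge does this carbon carry at the top of the path? For what comes next, charges are IAO charges and bond orders are Wiberg bond orders in the IAO basis, at B3LYP-D3(BJ)/def2-SVP. The calculation finds that the charge on C9 at the transition state of the amino member, 0.07 e, is more negative than that at the transition state of the hydroxy member, 0.14 e.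

The partner of C9 in the new bond is N6, at the other end of the chain. It bears a methyl group in both members. What charge sits there? The calculation finds that the charge on N6 at the transition state of the hydroxy member, -0.29 e, is more positive than that at the transition state of the amino member, -0.34 e.

Does the charge on N6 go along with the barrier in this pair?

In this pair the lower barrier in electronic energy above the minimum at the reactant end of the path at ωB97M-V/def2-TZVP//B3LYP-D3(BJ)/def2-SVP in the gas phase goes with the more negative charge on N6 at the transition state.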